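A: On seeing the structures, the forecaster thought of a methyl group that should bridge two neighbouring ring atoms. The reactant is `O[c:9]1[cH:6][cH:1][cH:3][n:4]1[CH3:7]` and the product is `O[C@:9]1([CH3:7])[CH:6]=[CH:1][CH:3]=[N:4]1`. The methyl carbon C7 is bonded to N4 in the reactant and to C9 in the product, and C9 bears the hydroxyl group on both sides.

B: What changes in the drawing, then?

A: C7-N4 breaks and C7-C9 forms. N4 and C9 are bonded to each other, so the three reacting atoms form a ring of three. In the drawn product, C9 carries four single bonds, and the ring holds a carbon-nitrogen double bond at N4-C3.

B: How did the forecaster argue toward a barrier?

A: The forecaster reasoned that the reactant ring holds a stabilisation which the product should lack. It reasoned also that a saturated carbon should be poorly suited to bridging two centres. The forecaster held that the nitrogen lone pair would be tied up in the ring, so that it could give the methyl group no push. The hydroxyl group on C9 was expected to help somewhat. The forecaster concluded that the barrier should be high.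

B: And the geometry?

A: The forecaster pictured both partial bonds to C7 as stretched. It expected the forming bond to be the longer of the two, and it guessed a central transition state.

B: Then let us see the saddle point itself.

A: The calculation gives C7-C9 at 2.06 Å and C7-N4 at 1.98 Å at the transition state. For comparison, it gives C7-N4 at 1.45 Å in the reactant as the data set optimised it, and C7-C9 at 1.53 Å in the product as the data set optimised it. The saddle point has a single imaginary frequency of 644i cm-1.

B: What do the bond orders say? Please state the scheme beforehand.

A: Certainly: the charges are IAO charges and the bond orders are of Wiberg's kind, in the IAO basis, at B3LYP-D3(BJ)/def2-SVP on the data set's geometries. The calculation gives a C7-C9 bond order of 0.38 at the transition state and a C7-N4 bond order of 0.44. On how far each has come: C7-C9 has made 39% of its change in bond order, and C7-N4 has made 56% of its change in bond order. As an overall figure, on average the two forming and breaking bonds stand at 48% of their change in bond order.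

B: Does the methyl carbon carry charge at that point?

A: The calculation puts -0.28 e on C7 in the reactant as the data set optimised it and -0.30 e on C7 at the transition state. For the nitrogen it gives -0.09 e on N4 in the reactant as the data set optimised it and -0.28 e on N4 at the transition state.

B: Now the energies. What is the convention?

A: Throughout, barriers are counted from the reactant as the data set optimised it; unless something else is named they are given in electronic energy, in the gas phase, at B97-D3/def2-mSVP. The energies at B97-D3/def2-mSVP are those of the data set of Grambow, Pattanaik and Green; the set checked that the motion of the imaginary mode fits the bonds that change and reports no path followed down from the saddle point; bond orders, charges and any energy named at B3LYP-D3(BJ)/def2-SVP are ours, on the data set's geometries.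

B: How high is the barrier?

A: The calculation gives a barrier of 53.9 kcal/mol in electronic energy at B97-D3/def2-mSVP in the gas phase (above the reactant as the data set optimised it). Our own single point gives a barrier of 61.7 kcal/mol in electronic energy at B3LYP-D3(BJ)/def2-SVP//B97-D3/def2-mSVP in the gas phase (above the reactant as the data set optimised it).

B: And the two sides against each other?

A: The calculation gives a reaction energy of 12.4 kcal/mol in electronic energy at B97-D3/def2-mSVP in the gas phase (between the two sides as the data set optimised them). For the way back it gives a 41.5 kcal/mol reverse barrier in electronic energy at B97-D3/def2-mSVP in the gas phase (above the product as the data set optimised it).

B: Take the guesses one at a time, beginning with the energy.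

A: On the barrier, the blind forecast of 58.0 kcal/mol for the barrier in electronic energy at B97-D3/def2-mSVP in the gas phase (above the reactant as the data set optimised it) came out 4.1 kcal/mol too high.

B: The bond that forms?

A: For that length, the blind forecast of 2.10 Å for C7-C9 at the transition state came out 0.04 Å too long, which counts as a hit.

B: The bond that breaks?

A: There, the forecast of 1.98 Å for C7-N4 came out exactly right, which counts as a hit.

B: And the position of the saddle point?

A: On that item, the blind forecast that the transition state would be central holds: the saddle point is central.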